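I start with what is drawn. The diene is `Br[c:1]1o[cH:3][cH:8][cH:4]1`, a ring of five atoms with one oxygen in it. C1 bears the bromine and is bonded to the ring oxygen. C3 bears a hydrogen and is bonded to the same oxygen. C4 and C8 lie between them, each with one hydrogen. The other molecule is `N#C/[CH:6]=[CH:2]/Cl`. Its C6 bears the cyano group, its C2 bears the chlorine, and the two carbons share a double bond.

Now the product, `N#C[C@@H:6]1[C@:1]2(Br)O[C@@H:3]([CH:8]=[CH:4]2)[C@H:2]1Cl`. I go through the bonds one by one. C1-C6 forms. C3-C2 forms. C1-C4 drops to a single bond. C8-C3 drops to a single bond. C6-C2 drops to a single bond. C4-C8 rises to a double bond. The brominated carbon ends up bonded to the carbon with the cyano group, and the oxygen now bridges C1 and C3.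

At the saddle point the reacting atoms form a ring of six atoms, and the approach is exo. The geometries were optimised at B3LYP-D3(BJ)/def2-SVP. Every other level is a single point on those structures.

What do I want to know? How high is the barrier? And how much does the number depend on the level that I name with it?

I fix the convention before any number: energies are given in electronic energy at B3LYP-D3(BJ)/def2-SVP in the gas phase, unless something else is named, and a barrier is counted from the separated molecules.

I take the shifts one level at a time. In the calculation, going from B3LYP-D3(BJ)/def2-SVP to M06-2X/def2-TZVP//B3LYP-D3(BJ)/def2-SVP, in electronic energy in the gas phase, raises the barrier, counted from the separated molecules, by 4.8 kcal/mol. For the next level, going from B3LYP-D3(BJ)/def2-SVP to PBE0-D3(BJ)/def2-TZVP//B3LYP-D3(BJ)/def2-SVP, in electronic energy in the gas phase, moves the barrier, counted from the separated molecules, by 0.1 kcal/mol, which counts as about the same. For the remaining one, going from B3LYP-D3(BJ)/def2-SVP to ωB97M-V/def2-TZVP//B3LYP-D3(BJ)/def2-SVP, in electronic energy in the gas phase, raises the barrier, counted from the separated molecules, by 4.4 kcal/mol.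

Now the barriers themselves, same order. Keeping the structures of the saddle point and of the minima on both sides as B3LYP-D3(BJ)/def2-SVP gave them, the barrier in electronic energy above the separated molecules in the gas phase is 17.0 kcal/mol at B3LYP-D3(BJ)/def2-SVP, 21.8 kcal/mol at M06-2X/def2-TZVP, 16.9 kcal/mol at PBE0-D3(BJ)/def2-TZVP and 21.4 kcal/mol at ωB97M-V/def2-TZVP.

What about the energy of the whole reaction? I begin at the geometry's own level, where the computed result is a reaction energy in electronic energy between the separate, relaxed molecules of the two sides at B3LYP-D3(BJ)/def2-SVP in the gas phase that comes to -9.6 kcal/mol. The single points then yield a reaction energy in electronic energy between the separate, relaxed molecules of the two sides at M06-2X/def2-TZVP//B3LYP-D3(BJ)/def2-SVP in the gas phase that comes to -10.5 kcal/mol. Next I note a reaction energy in electronic energy between the separate, relaxed molecules of the two sides at PBE0-D3(BJ)/def2-TZVP//B3LYP-D3(BJ)/def2-SVP in the gas phase that comes to -14.5 kcal/mol. The list closes with a reaction energy in electronic energy between the separate, relaxed molecules of the two sides at ωB97M-V/def2-TZVP//B3LYP-D3(BJ)/def2-SVP in the gas phase that comes to -15.2 kcal/mol.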